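`CO[C:6]1=[CH:9][C:2](=O)[C@H:5]1c1ccco1`

Student: What does swapping the cyanomethyl group on C5 for a 2-furyl group do to the ring opening of these molecules?

Tutor: Start with what stays the same. Both reactants are built on a four-membered carbon ring that carries a ketone and a methoxy group. Take the 2-furyl member, written with its atom labels: `CO[C:6]1=[CH:9][C:2](=O)[C@H:5]1c1ccco1>>CO/[C:6]([CH:9]=[C:2]=O)=[CH:5]/c1ccco1`. Reading the drawing, C2-C5 breaks and the ring opens. C2-C9 rises to a double bond, which gives the ketene end of the chain. C6-C5 also rises to a double bond, and C9-C6 drops to a single bond. The methoxy group stays on C6 throughout, and the same drawn changes apply to both members.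

Now the one thing that differs. The cyanomethyl reactant, `CO[C:6]1=[CH:9][C:2](=O)[C@@H:5]1CC#N`, has on C5 a methylene that bears the cyano group. The 2-furyl reactant, `CO[C:6]1=[CH:9][C:2](=O)[C@H:5]1c1ccco1`, has a furan ring bonded to C5 directly. C5 is one end of the breaking bond C2-C5. The change therefore sits on a reacting atom itself.

That leaves three questions. Does the barrier change with the group? What does each transition state look like? Where does each step end?

A word on the energies: unless something else is named, an energy here is an electronic energy at ωB97M-V/def2-TZVP on geometries from B3LYP-D3(BJ)/def2-SVP in the gas phase and a barrier is counted from the minimum at the reactant end of the path. Turning to the barrier, from the cyanomethyl member to the 2-furyl member the barrier in electronic energy above the minimum at the reactant end of the path at ωB97M-V/def2-TZVP//B3LYP-D3(BJ)/def2-SVP in the gas phase goes down by 3.3 kcal/mol, from 30.3 kcal/mol to 27.0 kcal/mol.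

Now look inside each transition state. The bond to ask about is C2-C5, the one that ends on the changed atom. Bond orders are Wiberg bond orders in the IAO basis, at B3LYP-D3(BJ)/def2-SVP. On that scale, the share of its change in bond order that C2-C5 has made at the transition state of the cyanomethyl member, 62%, and that at the transition state of the 2-furyl member, 63%, are about the same. As for the position on the path, the transition state is late in both members.

Next, the far end of the path. The 2-furyl member finishes at the open-chain ketene `CO/C(C=C=O)=C/c1ccco1`, and the cyanomethyl member at `CO/C(C=C=O)=C/CC#N`. Comparing those two ends, the reaction energy in electronic energy between the minima at the two ends of the path at ωB97M-V/def2-TZVP//B3LYP-D3(BJ)/def2-SVP in the gas phase for the cyanomethyl member, 9.9 kcal/mol, is higher than that for the 2-furyl member, 5.6 kcal/mol.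

There is one pair of numbers still to see, from the method that supplied the geometries. Here the calculation has a barrier for the cyanomethyl member of 27.2 kcal/mol in electronic energy above the minimum at the reactant end of the path at B3LYP-D3(BJ)/def2-SVP in the gas phase. Beside it stands a barrier for the 2-furyl member of 22.6 kcal/mol in electronic energy above the minimum at the reactant end of the path at B3LYP-D3(BJ)/def2-SVP in the gas phase.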